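A: Begin at the reactant end of the path, with the step as drawn: `C[C:4]#[N+:5][N-:8]/[C:3](C)=[N:9]/Cc1ccccc1>>C[c:4]1[n:5][n:8][c:3](C)[n:9]1Cc1ccccc1`. The reactant is an open chain whose atoms of interest run C4, N5, N8, C3 and N9, in that order.

B: What hangs on that chain?

A: C4 carries a methyl group, and C3 carries a second one. N9 carries a benzyl group. N5 has a formal positive charge and N8 a formal negative charge.

B: And how are the links drawn?

A: C4-N5 is drawn as a triple bond, N8-C3 as a single bond and C3-N9 as a double bond.

B: What stands on the other side of the arrow?

A: A ring of five atoms, two carbons and three nitrogens, with a methyl group on each ring carbon and a benzyl group on one ring nitrogen. As drawn, from left to right, this step is a ring closure of an N-imidoyl nitrile imine to a 4H-1,2,4-triazole.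

B: Does the drawn ring carry any formal charge?

A: The product is drawn with no formal charges at all.

B: Which new bond does the ring need?

A: One: C4-N9 forms, and it joins the two ends of the chain. C4-N5, N8-C3 and C3-N9 are drawn as ring bonds in the product. N9 keeps its benzyl group, and C3 and C4 keep their methyl groups.

B: Give me the terms before any numbers.

A: Energies are given in electronic energy at B3LYP-D3(BJ)/def2-SVP in the gas phase, unless something else is named, and a barrier is counted from the minimum at the reactant end of the path. Also, bond orders are Wiberg bond orders in the IAO basis and charges are IAO charges.

B: Now look at C4 and N9. How far apart do they stand on the path?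

A: At 1% of the stretch of the path in which the bonds change the electronic energy at B3LYP-D3(BJ)/def2-SVP in the gas phase is 4.5 kcal/mol above the minimum at the reactant end of the path, with C4-N9 at 2.61 Å (bond order 0.12).

B: How high is the barrier on this path?

A: The calculation gives a barrier of 4.8 kcal/mol in electronic energy above the minimum at the reactant end of the path at B3LYP-D3(BJ)/def2-SVP in the gas phase. Beside it stands a barrier of 3.5 kcal/mol in electronic energy above the minimum at the reactant end of the path at ωB97M-V/def2-TZVP//B3LYP-D3(BJ)/def2-SVP in the gas phase.

B: Where does the transition state lie?

A: The transition state lies at 13% of the stretch of the path in which the bonds change. Judged by how far the bond changes have come, the transition state is early. Along the path the bonds change in one stage.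

B: Stay with C4 and N9. What do they show further along?

A: At 50% of the stretch of the path in which the bonds change the electronic energy at B3LYP-D3(BJ)/def2-SVP in the gas phase is 2.1 kcal/mol below the minimum at the reactant end of the path, with C4-N9 at 2.06 Å (bond order 0.55). At 50% of that stretch the path is not yet at its end: the energy there lies 55.7 kcal/mol above the minimum at the product end of the path. The calculation finds a -57.8 kcal/mol reaction energy in electronic energy between the minima at the two ends of the path at B3LYP-D3(BJ)/def2-SVP in the gas phase.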